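`Clc1ccccc1-[c:11]1cc[c:9]([O:13][CH2:10][CH:4]=[CH2:7])[cH:1][cH:2]1`

The ether oxygen O13 of `Clc1ccccc1-[c:11]1cc[c:9]([O:13][CH2:10][CH:4]=[CH2:7])[cH:1][cH:2]1` sits on the ring carbon C9 and carries an allyl group, whose atoms run C10, C4, C7 from the oxygen outward. Next to C9 stands C1, a ring carbon bearing hydrogen. C2 links C1 to C11, and C11, para to the oxygen, bears the chlorophenyl group. The reaction as drawn is `Clc1ccccc1-[c:11]1cc[c:9]([O:13][CH2:10][CH:4]=[CH2:7])[cH:1][cH:2]1>>Clc1ccccc1[C:11]1=[CH:2][C@@H:1]([CH2:7][CH:4]=[CH2:10])[C:9](=[O:13])C=C1`. C1-C7 forms and O13-C10 breaks. In the same step C9-O13 rises to a double bond, C10-C4 and C2-C11 do likewise, and C4-C7, C1-C9 and C1-C2 each drop to a single bond. The allyl group thus ends up on C1, attached through C7, with C10 as its methylene end, and C9 has become a ketone carbon.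

Both paths make and break these same bonds, so they go by name. O13, C9, C1, C7, C4 and C10 form the ring in which the bonds change. On the boat path these six atoms lie at the saddle point roughly as in the boat form of cyclohexane, and on the chair path roughly as in its chair form. The products as drawn, `[CH2:10]=[CH:4][CH2:7][C@@H:1]1[CH:2]=[C:11](c2ccccc2Cl)C=C[C:9]1=[O:13]` from the boat path and `[CH2:10]=[CH:4][CH2:7][C@H:1]1[CH:2]=[C:11](c2ccccc2Cl)[CH:12]=[CH:3][C:9]1=[O:13]` from the chair path, are mirror images, but the configuration drawn at C1 is arbitrary, since each path gives both enantiomers.

The forecaster reasoned that the chlorophenyl group on C11 would stand too remote from the reacting edge to matter. The forecaster thought that the unsubstituted allyl group could not reverse the normal ordering of the two shapes. The forecaster argued that the chair would keep the forming and breaking bonds staggered, while the boat would suffer eclipsing. The forecaster expected that the chair path would have the lower barrier, and it guessed a definite size for the gap.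

Unless something else is named, an energy here is an electronic energy at ωB97M-V/def2-TZVP on geometries from B3LYP-D3(BJ)/def2-SVP in the gas phase and a barrier is counted from the reactant at its lowest located minimum. The blind forecast that the chair path would have the lower barrier holds: the barrier in electronic energy above the reactant at its lowest located minimum at ωB97M-V/def2-TZVP//B3LYP-D3(BJ)/def2-SVP in the gas phase on the boat path, 44.5 kcal/mol, is higher than that on the chair path, 39.8 kcal/mol. On the size of the separation, the blind forecast of 4.0 kcal/mol for the gap by which the chair path would lie below the other, both barriers taken in electronic energy above the reactant at its lowest located minimum at ωB97M-V/def2-TZVP//B3LYP-D3(BJ)/def2-SVP in the gas phase, came out 0.7 kcal/mol too small, which counts as a hit. Stated directly, the barrier in electronic energy above the reactant at its lowest located minimum at ωB97M-V/def2-TZVP//B3LYP-D3(BJ)/def2-SVP in the gas phase of the chair path lies 4.7 kcal/mol below that of the boat path. Of the two shapes, then, the chair path is favoured over the boat path, of the paths computed.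

The saddle points themselves come next. The charges are IAO charges and the bond orders are of Wiberg's kind, in the IAO basis, at B3LYP-D3(BJ)/def2-SVP. The boat structure poses the question of how C1-C7 and O13-C10 stand against each other, and at the boat transition state, C1-C7 is less advanced than O13-C10. The same pair of bonds is in view in the other structure, where at the chair transition state, O13-C10 is further along than C1-C7. As for the place of the saddle point along each path, the transition state is central in both paths. Set side by side, the two paths are about the same in the mean share of their change in bond order that the two forming and breaking bonds have made, the charge on C1, the charge on O13, the charge on C10 and the charge on C7, all at the transition state. Where the two structures do part, the synchronicity at the boat transition state, 0.64, is smaller than that at the chair transition state, 0.71.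

At the product end of the fork, the reaction energy in electronic energy between the reactant and the product, each at its lowest located minimum at ωB97M-V/def2-TZVP//B3LYP-D3(BJ)/def2-SVP in the gas phase on the boat path, 8.5 kcal/mol, and that on the chair path, 8.5 kcal/mol, are about the same. With the energies taken on the geometry method itself, the barrier in electronic energy above the reactant at its lowest located minimum at B3LYP-D3(BJ)/def2-SVP in the gas phase on the boat path, 36.8 kcal/mol, is higher than that on the chair path, 33.6 kcal/mol.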